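`C=C1N(C)[CH:6]=[CH:2][NH:8]1`

Three atoms make up the ring in which everything changes here: N8, C6 and C2. At the saddle point these reacting atoms form a three-membered ring. The starting material is `C=C1NC=CN1C`, with labels `C=C1N(C)[CH:6]=[CH:2][NH:8]1`. It is a five-membered ring with two nitrogens, one carrying a methyl group and one, N8, carrying a hydrogen. An exocyclic methylene group sits on the carbon between the two nitrogens. C6 and C2 are drawn as a double bond; C6 is attached to the methylated nitrogen and C2 to N8.

The product is `C=C1N(C)[C@@H:6]2[CH-:2][N@H+:8]12`. N8-C6 forms, across the five-membered ring. As drawn, N8 now carries a formal positive charge, and C2 carries a formal negative charge. C6-C2 drops to a single bond. The product is bicyclic, and N8 and C6 belong to both of its rings.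

The saddle point and the minima on either side of it were optimised at B3LYP-D3(BJ)/def2-SVP; each other level is a single point on those geometries. Questions for myself: how high is the barrier for this ring closure? How much does that number move when the level changes? And what does each level give for the reaction energy?

Convention before any energies: unless something else is named, an energy here is an electronic energy at B3LYP-D3(BJ)/def2-SVP in the gas phase, and a barrier is counted from the minimum at the reactant end of the path.

For the barrier, the calculation gives this comparison across levels: the barrier in electronic energy above the minimum at the reactant end of the path in the gas phase, always with the saddle point and the minima on both sides as optimised at B3LYP-D3(BJ)/def2-SVP, comes to 105.6 kcal/mol at B3LYP-D3(BJ)/def2-SVP, 105.3 kcal/mol at B3LYP/def2-SVP, 103.9 kcal/mol at M06-2X/def2-TZVP and 102.4 kcal/mol at ωB97M-V/def2-TZVP.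

Now the reaction energies. At the geometry's own level the calculation gives a 96.3 kcal/mol reaction energy in electronic energy between the minima at the two ends of the path at B3LYP-D3(BJ)/def2-SVP in the gas phase. Next in the sequence comes a 96.1 kcal/mol reaction energy in electronic energy between the minima at the two ends of the path at B3LYP/def2-SVP//B3LYP-D3(BJ)/def2-SVP in the gas phase. Then comes a 91.1 kcal/mol reaction energy in electronic energy between the minima at the two ends of the path at M06-2X/def2-TZVP//B3LYP-D3(BJ)/def2-SVP in the gas phase. The fourth value is a 90.6 kcal/mol reaction energy in electronic energy between the minima at the two ends of the path at ωB97M-V/def2-TZVP//B3LYP-D3(BJ)/def2-SVP in the gas phase.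

Now the shifts of the barrier against the geometry's own level, same order of levels. In electronic energy in the gas phase, the change from B3LYP-D3(BJ)/def2-SVP to B3LYP/def2-SVP//B3LYP-D3(BJ)/def2-SVP moves the barrier, counted from the minimum at the reactant end of the path, by 0.3 kcal/mol, which counts as about the same. In electronic energy in the gas phase, the change from B3LYP-D3(BJ)/def2-SVP to M06-2X/def2-TZVP//B3LYP-D3(BJ)/def2-SVP lowers the barrier, counted from the minimum at the reactant end of the path, by 1.7 kcal/mol. In electronic energy in the gas phase, the change from B3LYP-D3(BJ)/def2-SVP to ωB97M-V/def2-TZVP//B3LYP-D3(BJ)/def2-SVP lowers the barrier, counted from the minimum at the reactant end of the path, by 3.2 kcal/mol.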